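Two pyridine rings share an edge in `Clc1ccccc1-c1cc(C2CCNCC2)[n:8][c:1]2c1cc[n+:5]([O-:6])[c:3]2-[c:4]1[c:2]([F:9])ccc[c:7]1[F:10]`. One ring holds N8 and the other holds N5, and C1 sits on the shared edge, bonded to both N8 and C3. The ring with N8 carries a piperidine ring on the carbon beside N8 and a chlorophenyl ring on the carbon across from N8. The ring with N5 bears oxygen O6 on N5 and, at C3, a fluorinated phenyl ring through the single bond C3-C4. Your question was this: how much does it cost to spin that last ring about C3-C4? A neural network potential, OrbMol v2, supplied both geometries and energies. The drawing fixes the bonds and leaves the shape open, which gives us a motion to follow. The step is a rotation about the bond between two aromatic rings, by way of the flat form. Of the four atoms beside the axis, C1 belongs to a fused ring, N5 bears an N-oxide oxygen, C2 bears a fluorine and C7 bears a fluorine. Going through the plane brings N5 past C2 and C1 past C7. Three questions remain open. How far from one plane do the rings sit at each stage? Which atoms meet on each edge during the passage? What happens at the hinge itself? Take the angles first. The angle between the two ring planes reads 5° at the top of the barrier, against about 65° in the starting form and about 65° in the final form. The dihedral angle N5-C3-C4-C7 is 177° at the top of the barrier. Now the contacts, edge by edge. At the top of the barrier, where N5 meets C2, O6···F9 is down to 2.35 Å. On the edge where C1 faces C7, the closest contact at the top of the barrier is N8···F10 at 2.43 Å. Those are the meetings to keep in mind. The potential was trained to reproduce ωB97M-V/def2-TZVPD. Now the hinge. In the starting form the angle C3-C4-C7 is 122°, at the top of the barrier 124°, in the final form 122°. C3-C4 goes from 1.47 Å in the starting form to 1.48 Å at the top of the barrier and to 1.47 Å in the final form. All is gas phase and electronic energy, with the starting form as the zero. The full passage costs a barrier of 33.4 kcal/mol. Only one starting conformer was followed. End minus start is 0.0 kcal/mol, too little to call one the lower. A turn in the opposite sense is equivalent in the drawing, as one ring is symmetric about the axis, and was not computed.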